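What changes between the two sides of this step, atom by atom?

Start with the groups on the reacting atoms, and read them from this drawing: `C[N+:7]([C-:4](c1ccc([N+](=O)[O-])cc1)[CH:6]=[CH2:9])=[CH2:5]>>C[N:7]1[C:4](c2ccc([N+](=O)[O-])cc2)=[CH:6][CH2:9][CH2:5]1`. The step drawn here, read from left to right, is a 1,5-electrocyclisation of a C-vinyl azomethine ylide.

Take the left side of the drawing. The ylide has three neighbours on N7, which carries a formal positive charge: a methyl group, C5 and C4. C5 is a methylene end, joined to N7 by a double bond. C4 carries a formal negative charge and two substituents, a para-nitrophenyl group and the vinyl group made up of C6 and C9. C6 bears one hydrogen, and C9 is the methylene end of that vinyl group. The molecule thus has two methylene ends, C5 and C9, and these are the atoms that become bonded.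

Now take the right side. There stands a five-membered ring of N7, C4, C6, C9 and C5, with the methyl group on the ring nitrogen and the para-nitrophenyl group on the ring carbon next to it.

Compare the bonds next. The new bond is C5-C9, which forms between the two methylene ends. The drawing breaks no bond outright, and three bonds change their drawn order instead. C4-C6 rises to a double bond. N7-C5 drops to a single bond. C6-C9 drops to a single bond. The formal charges on N7 and C4 are gone on the right side.

Electronic energies in the gas phase are used throughout; the geometries come from B3LYP-D3(BJ)/def2-SVP and stay the same at both levels; a reaction energy is the difference between the reactant and the product, each at its lowest located minimum. This step's reaction energy reads -40.8 kcal/mol at M06-2X/def2-TZVP and -45.5 kcal/mol at ωB97M-V/def2-TZVP, a shift of -4.7 kcal/mol. In this class, with 124 steps counted, the same change of level shifts the reaction energy by -3.5 kcal/mol in the median, by -4.4 kcal/mol to -2.1 kcal/mol in eight of ten; this step, one of those counted, lies under that span. Given a further step of the class, take 3.5 kcal/mol off its reaction energy at M06-2X/def2-TZVP to estimate the one at ωB97M-V/def2-TZVP, give or take 1.4 kcal/mol (how far the span above reaches from its median); the margin tells how well the one level can stand in for the other in this class, not how accurate either is. For this step the rule yields -40.8 kcal/mol less 3.5 kcal/mol, that is -44.3 kcal/mol; the calculation at ωB97M-V/def2-TZVP has -45.5 kcal/mol, a gap of 1.2 kcal/mol, inside the margin; a step beyond the span's end nearer the median can still lie inside the margin, which is the span's longer side.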